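Here is today's case: `C=[C:2]([C:8](N)=O)/[CH:9]=[N:6]/N>>C=[C:2]=[CH:9][N:6](N)[C:8](N)=O`.

The forecaster thought of a carbamoyl group on the move, a shift across three atoms. Now read the drawing. C8 carries the oxygen and the amino group and is joined to C2, and C2 also bears the methylene end and C9. C9 is double-bonded to N6, which carries its own amino group. In the product C8 sits on N6, so C8-N6 forms and C8-C2 breaks, C2-C9 rises to a double bond, C9-N6 drops to a single bond, and C2 becomes the centre of an allene.

What should such a passage cost? The forecaster pictured C2, C9, N6 and C8 as a ring of four atoms with C8 bridging the two ends. It argued that the carbonyl lone pairs and the low-lying carbonyl antibonding orbital could ease the shift compared with a plain carbon migration. That ring geometry should still cost energy. The bond to be broken should be a normal single bond reinforced by conjugation with the vinyl group. The product should lose the extended conjugation of the reactant. The new bond to N6 should be strong, and N6 should be a willing acceptor. The forecaster concluded that the climb would be costly all the same. It expected the two ends of the reaction to lie close in energy, and it reasoned that the transition state should therefore sit centrally on the path.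

And the two partial bonds? The forecaster reasoned that the ring would force C8 to sit between C2 and N6 at similar distances, so both should be long and comparable. It expected C8-N6 to be a little shorter than C8-C2, since the carbon-nitrogen bond should end at a shorter equilibrium value.

Now to the calculation. Barriers are counted from the minimum at the reactant end of the path; unless something else is named they are given in electronic energy, in the gas phase, at ωB97M-V/def2-TZVP//B3LYP-D3(BJ)/def2-SVP. The path runs in one stage, over a saddle point with a single imaginary frequency of 510i cm-1.

How high is that climb? The calculation gives a 70.9 kcal/mol barrier in electronic energy above the minimum at the reactant end of the path at ωB97M-V/def2-TZVP//B3LYP-D3(BJ)/def2-SVP in the gas phase. The blind forecast of 43.0 kcal/mol for the barrier in electronic energy above the minimum at the reactant end of the path at ωB97M-V/def2-TZVP//B3LYP-D3(BJ)/def2-SVP in the gas phase came out 27.9 kcal/mol too low. Next comes a reaction energy of 19.5 kcal/mol in electronic energy between the minima at the two ends of the path at ωB97M-V/def2-TZVP//B3LYP-D3(BJ)/def2-SVP in the gas phase. At this level the step is more uphill than the forecaster expected when it put the two ends close in energy.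

Take the breaking bond. The path starts with C8-C2 measuring 1.53 Å at the reactant end of the path and passes through C8-C2 measuring 2.03 Å at the transition state. The forecast of 2.05 Å for C8-C2 came out 0.02 Å too long, which counts as a hit.

And on the nitrogen side? The optimised structure has C8-N6 measuring 1.61 Å. The forecast of 1.92 Å for C8-N6 came out 0.31 Å too long. The path ends with C8-N6 measuring 1.41 Å at the product end of the path.

Bond orders come next, and the bond orders are of Wiberg's kind, in the IAO basis and the charges are IAO charges, at B3LYP-D3(BJ)/def2-SVP. At the saddle you find C8-N6 with a bond order of 0.68 at the transition state and C8-C2 with a bond order of 0.44. The remaining two ring bonds show C2-C9 with a bond order of 1.30 and C9-N6 with a bond order of 1.52.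

What about the charges? The path takes you from a charge of -0.06 e on C2 at the reactant end of the path to a charge of -0.20 e on C2 at the transition state. It also takes you from a charge of -0.16 e on N6 at the reactant end of the path to a charge of -0.01 e on N6 at the transition state.

Now the motion across the saddle. Of the stretching of the two forming and breaking bonds in the imaginary mode, C8-C2 makes up 82%, and of the stretching of the two forming and breaking bonds in the imaginary mode, C8-N6 makes up 18%.

How far have the bonds come? C8-N6 has covered 64% of the way to its product bond order at the transition state, and C8-C2 has covered 55% of the way to its product bond order. On average the two forming and breaking bonds stand at 60% of their change in bond order. The blind forecast that the transition state would be central holds: this is a central transition state.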